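Which bonds have to be made and broken between the labelled atoms of `C[c:7]1[n:4][cH:10][cH:8][n:1][n:11]1.N#CC[CH:5]=[CH2:3]>>C[C@@:7]12[N:4]=[CH:10][C@@H:8]([N:1]=[N:11]1)[C@@H:5](CC#N)[CH2:3]2`?

As drawn, from left to right, this step is a Diels-Alder reaction of an azine with an alkene.

Two bonds form, C7-C3 and C8-C5. No link between two atoms is cut, and seven further bonds change only in order.

What are the two molecules? The azine `C[c:7]1[n:4][cH:10][cH:8][n:1][n:11]1` is a six-membered ring of three carbon and three nitrogen atoms, running C7, N4, C10, C8, N1, N11. N1 and N11 are neighbours. The alkene `[CH2:3]=[CH:5]CC#N` has its double bond at the end of the chain, between C3 and C5.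

What sits at the reacting atoms? C7 carries the methyl group and stands between two ring nitrogens, N4 and N11. C8 carries one hydrogen and stands between N1 and C10. The two lie across the ring from each other, with N4 and C10 on one side and N11 and N1 on the other. C3 is a methylene end. C5 carries one hydrogen and the cyanomethyl group. The methyl-bearing C7 meets the methylene end C3, and C8 meets C5.

Which orders change? C3-C5 drops to a single bond. In the ring, C7-N11, C7-N4, N1-C8 and C10-C8 drop to single bonds, while N11-N1 and N4-C10 rise to double bonds.

What is new in the product `C[C@@:7]12[CH2:3][C@H:5](CC#N)[C@@H:8]([CH:10]=[N:4]1)[N:1]=[N:11]2`? It is a bicyclic cage with C7 and C8 as bridgeheads, joined by three two-atom bridges: N4-C10, N11-N1 and C3-C5. C7 now bears the methyl group, N4, N11 and C3; C8 bears its hydrogen, N1, C10 and C5.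

Electronic energies in the gas phase, barriers from the separated molecules; both levels on geometries from B3LYP-D3(BJ)/def2-SVP.

This step's barrier reads 26.9 kcal/mol at B3LYP/def2-SVP and 17.3 kcal/mol at B3LYP-D3(BJ)/def2-SVP, a move by -9.6 kcal/mol. Among the 221 steps of its class computed alike the median move is -10.9 kcal/mol; between -12.2 kcal/mol and -9.5 kcal/mol lie eight of ten: this step lies inside that span. In eight of ten or more of these steps the class's median, added to the barrier at B3LYP/def2-SVP, gave the barrier at B3LYP-D3(BJ)/def2-SVP to within 1.4 kcal/mol: on a next step of the class computed alike allow for that much. For this step too the sum came within the allowance: 16.0 kcal/mol, 1.3 kcal/mol from its barrier at B3LYP-D3(BJ)/def2-SVP.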